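The forecaster thought first of a single carbon handed from one terminus of a three-carbon unit to the other. What do the structures themselves show? The reactant is `C[C:6](=[CH2:5])[C:8](C)(O)[CH:2]=O` and the product is `C/[C:6]([CH2:5][CH:2]=O)=[C:8](/C)O`. The formyl carbon C2 is bonded to C8 in the reactant and to C5 in the product. C8-C2 breaks and C5-C2 forms. C5-C6 drops to a single bond, and C8-C6 rises to a double bond. The hydroxyl group stays on C8 in both drawings. The four reacting atoms C2, C5, C6 and C8 make up a ring of four at the saddle point.

What has to be known before a barrier can be guessed? The forecaster reasoned that the migrating carbon would have to keep partial bonding to both termini, and it thought such a shift intrinsically difficult. It argued that the hydroxyl group on C8 could stabilise developing positive character, and that the carbonyl group on C2 could carry negative charge. The forecaster concluded that this polarisation should bring the barrier beneath that of a hydrocarbon shift, yet it expected the barrier to stay high.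

How long should the two partial bonds be? The forecaster reasoned that both bonds share one migrating atom and that the charge separation would be small, so it expected two equally stretched partial bonds. Where should the transition state stand between the two sides? The forecaster judged the step to be roughly thermoneutral to mildly exothermic, so it expected a central transition state.

Now the geometry of the saddle point. The calculation gives C5-C2 at 2.01 Å and C8-C2 at 2.01 Å at the transition state. Set side by side, C5-C2 at the transition state, 2.01 Å, and C8-C2, 2.01 Å, are about the same.

A distance alone says nothing of how much bonding is left, and for that a definition is needed: the charges are IAO charges and the bond orders are of Wiberg's kind, in the IAO basis, at B3LYP-D3(BJ)/def2-SVP on the data set's geometries. The calculation gives a C5-C2 bond order of 0.47 at the transition state and a C8-C2 bond order of 0.43. The two bonds of the three-carbon unit show a C8-C6 bond order of 1.22 and a C5-C6 bond order of 1.26. On how far each has come: C5-C2 has made 47% of its change in bond order, and C8-C2 has made 55% of its change in bond order. For the pair, on average the two forming and breaking bonds stand at 51% of their change in bond order. The calculation also gives a synchronicity of 0.92 at the transition state.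

What of the polarisation? The calculation finds C2 with a charge of 0.22 e at the transition state, C8 with a charge of 0.15 e and C5 with a charge of -0.38 e.

How high is the saddle point? A convention comes before any answer: unless something else is named, an energy here is an electronic energy at B3LYP-D3/TZVP in the gas phase, and a barrier is counted from the reactant as the data set optimised it on its own. The energies are the RGD1 data set's own, at B3LYP-D3/TZVP; the set assigned the saddle point to this reaction with a trained classifier and reports no path followed from it at a DFT level; bond orders and charges are ours, at B3LYP-D3(BJ)/def2-SVP on the data set's geometries. The calculation gives a 55.2 kcal/mol barrier in electronic energy at B3LYP-D3/TZVP in the gas phase (above the reactant as the data set optimised it on its own). Between the two sides it gives a reaction energy of -4.0 kcal/mol in electronic energy at B3LYP-D3/TZVP in the gas phase (between the molecules of the two sides, each as the data set optimised it on its own). For the back reaction it gives a 59.2 kcal/mol reverse barrier in electronic energy at B3LYP-D3/TZVP in the gas phase (above the product as the data set optimised it on its own).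

That leaves the guesses, item by item. On the forming bond: the blind forecast of 2.15 Å for C5-C2 at the transition state came out 0.14 Å too long, which counts as a hit. On the breaking bond: the forecast of 2.15 Å for C8-C2 came out 0.14 Å too long, which counts as a hit. On the place of the transition state: the blind forecast that the transition state would be central holds: the transition state is central. On the height: the blind forecast of 40.0 kcal/mol for the barrier in electronic energy at B3LYP-D3/TZVP in the gas phase (above the reactant as the data set optimised it on its own) came out 15.2 kcal/mol too low.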